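Start with what the forecaster had on the desk: the structures, the list of bonds that change, the level of theory, the medium and the question asked. What was missing? Every number of the calculation: no energy, no length, no bond order. You begin from the same place, with this drawing: `CO[B-:4](OC)([CH3:5])[N:1](C)[Cl:9]>>CO[B:4](OC)[N:1](C)[CH3:5].[Cl-:9]`

What can you read off it? On the left, B4 carries two methoxy groups, the methyl carbon C5 and the nitrogen N1, and boron bears the formal negative charge. N1 carries a methyl group of its own and the chlorine Cl9. On the right, C5 is bonded to N1, B4 keeps its two methoxy groups and its link to N1, and chloride stands apart. So three bonds change as drawn: C5-N1 forms, C5-B4 breaks and N1-Cl9 breaks.

As drawn, from left to right, this step is a shift of carbon from boron to nitrogen with loss of chloride.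

What would you make of that with only a pencil? The forecaster reasoned that the negatively charged boron should push its methyl group toward a nitrogen made electrophilic by its chlorine. The forecaster judged methyl a poor migrating group, and it reasoned that this should hold the step back. Against that, the electron-rich borate and the excellent leaving group should help the step along. The forecaster guessed a figure for the barrier from those opposing arguments. At the transition state, C5 was expected to keep a stretched bond to boron. The new bond to nitrogen was expected to be still long there. The forecaster concluded that the excellent leaving group and the strongly nucleophilic borate should make the transition state an early one.

Now to the calculation, and to the geometry. Take the bond to boron. The optimised structures have C5-B4 at 1.65 Å at the reactant end of the path and C5-B4 at 1.77 Å at the transition state. The forecast of 1.85 Å for C5-B4 proved 0.08 Å too long, which counts as a hit.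

And the forming bond? The computed path has C5-N1 at 1.45 Å at the product end of the path and C5-N1 at 2.29 Å at the transition state. The forecast of 2.25 Å for C5-N1 proved 0.04 Å too short, which counts as a hit.

What about the bond to chlorine? Here you find N1-Cl9 at 1.83 Å at the reactant end of the path and N1-Cl9 at 2.36 Å at the transition state. The saddle point itself has a single imaginary frequency of 361i cm-1. Which bonds move in that mode? N1-Cl9 makes up 51% of the stretching of the three forming and breaking bonds in the imaginary mode, C5-N1 makes up 36% of the stretching of the three forming and breaking bonds in the imaginary mode, and C5-B4 makes up 13% of the stretching of the three forming and breaking bonds in the imaginary mode.

How do the energies come out? One convention covers them: unless something else is named, barriers are counted from the reactant at its lowest located minimum and given in electronic energy, in a conductor-like polarizable continuum model of tetrahydrofuran, at ωB97M-V/def2-TZVP//B3LYP-D3(BJ)/ma-def2-SVP (with p functions on hydrogen); the geometries were optimised in that medium too. Compare the two ends of the step, and the computed result is a reaction energy of -60.9 kcal/mol between the separate, relaxed molecules of the two sides, in electronic energy at ωB97M-V/def2-TZVP//B3LYP-D3(BJ)/ma-def2-SVP (with p functions on hydrogen) in a conductor-like polarizable continuum model of tetrahydrofuran. Between those two ends, the calculation gives a barrier that comes to 18.6 kcal/mol above the reactant at its lowest located minimum, in electronic energy at ωB97M-V/def2-TZVP//B3LYP-D3(BJ)/ma-def2-SVP (with p functions on hydrogen) in a conductor-like polarizable continuum model of tetrahydrofuran. The blind forecast of 14.0 kcal/mol for the barrier in electronic energy above the reactant at its lowest located minimum at ωB97M-V/def2-TZVP//B3LYP-D3(BJ)/ma-def2-SVP (with p functions on hydrogen) in a conductor-like polarizable continuum model of tetrahydrofuran proved 4.6 kcal/mol too low.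

Next, the electrons. You need two terms for them: by bond order is meant the Wiberg bond order in the IAO basis, by charge the IAO charge, at B3LYP-D3(BJ)/ma-def2-SVP (with p functions on hydrogen). Where does the charge go? For the leaving atom you find Cl9 with a charge of -0.15 e at the reactant end of the path and Cl9 with a charge of -0.62 e at the transition state. At the other end of that bond stands N1 with a charge of -0.35 e at the reactant end of the path, and then N1 with a charge of -0.22 e at the transition state.

How far have the bonds come? The calculation reports C5-N1 with a bond order of 0.26, C5-B4 with a bond order of 0.63 and N1-Cl9 with a bond order of 0.41. Beside these stands B4-N1 with a bond order of 0.97. The bond order of C5-B4 at the transition state, 0.63, is larger than that of N1-Cl9, 0.41.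

Now count the distance covered on the way to the product. C5-N1 has covered 24% of the way to its product bond order at the transition state, C5-B4 has covered 29% of the way to its product bond order, and N1-Cl9 has covered 55% of the way to its product bond order. Set the bonds side by side: N1-Cl9 is further along than C5-N1 at the transition state, and at the transition state, N1-Cl9 is further along than C5-B4. And the sequence? Along the path N1-Cl9 changes before C5-N1, and along the path C5-B4 lags behind N1-Cl9. The path runs in one stage, with a synchronicity of 0.74 at the transition state. The three forming and breaking bonds have made 36% of their change in bond order on average at the transition state.

As for the look of the transition state, the blind forecast that the transition state would be early holds: this is an early transition state.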